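Let us put the drawing on the board: `c1c(C)c(C2=C(OC(C(=O)OC[C:8]#[CH:3])=O)C3(CCCC3)OC2=O)c(cc1C)C.C1CC(CCC1)[N:5]=[N+:4]=[N-:7]>>C1CCCC21C(OC(C(=O)OC[c:8]1[n:7][n:4][n:5](C3CCCCC3)[cH:3]1)=O)=C(c1c(C)cc(C)cc1C)C(O2)=O`. The forecaster reasoned that the oxalate would act on the triple bond only through a mild inductive withdrawal, with a methylene group between the two. The forecaster argued that this withdrawal should lower the climb slightly against a simple alkyl alkyne.

Read left to right, the step is a cycloaddition of an azide to a terminal alkyne that gives the 1,4-triazole.

Let us read the drawing slowly. In the alkyne, C3 carries a hydrogen and C8 carries the methylene group that links it to the ester chain. In the azide, N5 carries the cyclohexyl ring, N4 stands in the middle and N7 is the terminal nitrogen. Two bonds form, C3-N5 and C8-N7. The product carries a five-membered ring with three nitrogens in it.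

The forecaster judged that the mesityl-bearing spiro lactone should have little effect at that distance. The forecaster thought the cyclohexyl group at N5 would be easily tolerated, since C3 bore only hydrogen. The forecaster reasoned that bending both the azide and the alkyne would be the main cost of the climb. It expected dispersion attraction between two large partners to trim that cost a little. For the geometry, it reasoned that N5 could approach the open C3 fairly closely. It expected C8 to be reached slightly later, since the methylene group would stand at that carbon. That should leave C8-N7 marginally longer than C3-N5.

Now we turn to the calculation.

Both geometries and energies rest on the neural network potential OrbMol v2. The potential stands in for ωB97M-V/def2-TZVPD. A small network trained on related steps at the potential's target DFT level corrected geometries and energies alike.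

Gas-phase electronic energy is meant, measured from the separate molecules.

How high is the climb for these two molecules? The calculation arrives at an activation barrier of 15.2 kcal/mol. The blind guess of 18.0 kcal/mol for the barrier turned out 2.8 kcal/mol too high. For the step as a whole, we have an energy change of -80.1 kcal/mol, between the isolated, relaxed molecules of the two sides. A single starting conformer underlies the barrier.

Now we come to the bonds themselves, and we begin with what a bond order means for us. GFN2-xTB gave both the charges and the Wiberg bond orders. Within the alkyne and the azide units, the saddle point shows C3-C8 with a bond order of 2.59 at the transition state, N5-N4 with a bond order of 1.49 and N4-N7 with a bond order of 2.07.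

In the product, we find the two new bonds in place, with C3-N5 at 1.35 Å at the end of the path and C8-N7 measuring 1.35 Å at the path's end.

Back at the saddle point, let us take the bond to the hydrogen-bearing carbon. The computed structure shows C3-N5 with a bond order of 0.26 in the transition structure and C3-N5 measuring 2.15 Å in the transition state. The forecast of 2.16 Å for C3-N5 turned out 0.01 Å too long.

The bond to the methylene-bearing carbon remains for us to read. There we see C8-N7 with a bond order of 0.26 and C8-N7 measuring 2.13 Å in the transition state. The forecast of 2.20 Å for C8-N7 was 0.07 Å too long.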